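How high is the barrier for `N#C[C:4]1=[C:2](C#N)[C@H:10]2[CH2:8][CH2:9][C@@H:6]1[CH:11]=[C:7]2c1ccco1>>N#C[c:4]1[c:2](C#N)[cH:10][c:7](-c2ccco2)[cH:11][cH:6]1.[CH2:8]=[CH2:9]`, and how much does that number depend on the level of theory?

Start with the bonds. Two bonds have to break, C10-C8 and C6-C9, and the drawing shows no new bond between atoms that were apart. Now look at the reactant, `N#C[C:4]1=[C:2](C#N)[C@H:10]2[CH2:8][CH2:9][C@@H:6]1[CH:11]=[C:7]2c1ccco1`. C2, C4, C6, C11, C7 and C10 make a six-membered ring, and C8 and C9 form a bridge between C10 and C6. A cyano group stands on each of C2 and C4, and a furan ring stands on C7. As the bridge leaves, C9-C8 rises to a double bond and goes off as `C=C`, while the six-membered ring stays behind as the arene `N#Cc1ccc(-c2ccco2)cc1C#N`. As drawn, from left to right, this step is a retro-Diels-Alder loss of an alkene from a bicyclooctadiene to an arene.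

The saddle point and the minima on both sides were optimised at B3LYP-D3(BJ)/def2-SVP, and every other level here is a single point on those geometries. That leaves two things to ask, and I will take them patiently. How high does the saddle point stand over the reactant, and what is the energy of the step from one side to the other? And how far do those two numbers differ from level to level?

What follows is electronic energy at B3LYP-D3(BJ)/def2-SVP in the gas phase wherever nothing else is named, with each barrier counted from the reactant at its lowest located minimum. For this step the geometry's own level yields a barrier in electronic energy above the reactant at its lowest located minimum at B3LYP-D3(BJ)/def2-SVP in the gas phase that comes to 31.0 kcal/mol. Between the two sides of the step stands a reaction energy in electronic energy between the separate, relaxed molecules of the two sides at B3LYP-D3(BJ)/def2-SVP in the gas phase that comes to 4.4 kcal/mol.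

Now take three levels that share one functional and differ in basis set, beginning with M06-2X/6-31G(d). This single point yields a barrier in electronic energy above the reactant at its lowest located minimum at M06-2X/6-31G(d)//B3LYP-D3(BJ)/def2-SVP in the gas phase that comes to 36.0 kcal/mol. For the two sides it has a reaction energy in electronic energy between the separate, relaxed molecules of the two sides at M06-2X/6-31G(d)//B3LYP-D3(BJ)/def2-SVP in the gas phase that comes to 8.9 kcal/mol. Going from B3LYP-D3(BJ)/def2-SVP to M06-2X/6-31G(d)//B3LYP-D3(BJ)/def2-SVP, in electronic energy in the gas phase, raises the barrier, counted from the reactant at its lowest located minimum, by 5.0 kcal/mol.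

Next in the series is M06-2X/6-311+G(d,p). Its single point brings a barrier in electronic energy above the reactant at its lowest located minimum at M06-2X/6-311+G(d,p)//B3LYP-D3(BJ)/def2-SVP in the gas phase that comes to 34.3 kcal/mol. The two sides of the step stand apart by a reaction energy in electronic energy between the separate, relaxed molecules of the two sides at M06-2X/6-311+G(d,p)//B3LYP-D3(BJ)/def2-SVP in the gas phase that comes to 6.6 kcal/mol. Going from B3LYP-D3(BJ)/def2-SVP to M06-2X/6-311+G(d,p)//B3LYP-D3(BJ)/def2-SVP, in electronic energy in the gas phase, raises the barrier, counted from the reactant at its lowest located minimum, by 3.3 kcal/mol.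

The third basis set makes the level M06-2X/def2-TZVP. Here the calculation has a barrier in electronic energy above the reactant at its lowest located minimum at M06-2X/def2-TZVP//B3LYP-D3(BJ)/def2-SVP in the gas phase that comes to 33.8 kcal/mol. Beside it stands a reaction energy in electronic energy between the separate, relaxed molecules of the two sides at M06-2X/def2-TZVP//B3LYP-D3(BJ)/def2-SVP in the gas phase that comes to 4.0 kcal/mol. Going from B3LYP-D3(BJ)/def2-SVP to M06-2X/def2-TZVP//B3LYP-D3(BJ)/def2-SVP, in electronic energy in the gas phase, raises the barrier, counted from the reactant at its lowest located minimum, by 2.8 kcal/mol.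

One other functional remains, on the basis set of the geometry's own level: ωB97X-D/def2-SVP. On the same structures it yields a barrier in electronic energy above the reactant at its lowest located minimum at ωB97X-D/def2-SVP//B3LYP-D3(BJ)/def2-SVP in the gas phase that comes to 39.7 kcal/mol. For the two sides we have a reaction energy in electronic energy between the separate, relaxed molecules of the two sides at ωB97X-D/def2-SVP//B3LYP-D3(BJ)/def2-SVP in the gas phase that comes to 11.4 kcal/mol. Going from B3LYP-D3(BJ)/def2-SVP to ωB97X-D/def2-SVP//B3LYP-D3(BJ)/def2-SVP, in electronic energy in the gas phase, raises the barrier, counted from the reactant at its lowest located minimum, by 8.7 kcal/mol.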